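`O=c1ccn([C@@H]2O[C@H](CO)[C@@H:2]([N:6]3[CH2:1][CH2:3][CH:8]([C:5](=O)O)[CH2:7][CH2:4]3)[C@@H]2O)c(=O)[nH]1`

A: Start with what hangs on the ring. N6 carries C2, a carbon of a sugar ring, and C2 stands between a carbon bearing a hydroxyl group and a carbon bearing a hydroxymethyl group. At the far end, C8 carries C5, the carbon of a carboxylic acid group.

B: And the uracil ring?

A: It sits on the sugar, on the carbon beside the ring oxygen, away from C2. Here is the whole molecule: `O=c1ccn([C@@H]2O[C@H](CO)[C@@H:2]([N:6]3[CH2:1][CH2:3][CH:8]([C:5](=O)O)[CH2:7][CH2:4]3)[C@@H]2O)c(=O)[nH]1`.

B: What moves?

A: No bond forms or breaks: this is a piperidine ring moving out of its chair.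

B: The ring runs C3-C1-N6-C4-C7-C8, with N6 and C8 facing each other across it.

A: Both geometries and energies were obtained with OrbMol v2, a neural network potential.

B: Which chair does it begin in, and what shape does it reach?

A: The chair is the one in which C2 on N6 is equatorial and C5 on C8 is equatorial. The ring starts as a chair and finishes as a boat-like form.

B: How deep is the puckering along the way, and what happens at N6?

A: In the chair the ring's puckering amplitude is 0.58 Å, at the top 0.60 Å, in the boat-like form 0.82 Å. The total of the bond angles around N6 goes from about 335° in the chair to 332° at the top and to about 335° in the boat-like form.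

B: What stands behind these geometries and energies?

A: The potential imitates ωB97M-V in def2-TZVPD.

B: And what does the motion cost?

A: Energies are gas-phase electronic energy, counted from the starting minimum.

B: The chair passes over an 11.0 kcal/mol barrier on its way to the top.

A: The path began from one initial conformer.

B: And where does the path end?

A: Counted from the start, the final form is 4.3 kcal/mol higher. The boat-like form then needs 6.7 kcal/mol for the reverse step.

B: What remains open?

A: Other ways out of this chair, and the other chair, were not computed.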